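The first thought starts from the drawing. Here it is: `Clc1ccc(/[C:9]([CH3:6])=[CH:8]/[CH:7]=[O:1])cc1>>Clc1ccc([C:9](=[CH2:6])/[CH:8]=[CH:7]\[OH:1])cc1`. The forecaster thought that H6 would be handed from C6 to O1, all within one molecule.

I stop and read the structures myself. C6 is a methyl carbon bonded to C9. C9 also carries the chlorophenyl ring. C9 is double-bonded to C8. C8 is bonded to C7, and C7 carries O1 as its carbonyl oxygen. On the left H6 is bonded to C6. On the right the former H6 is bonded to O1. So H6-C6 breaks and H6-O1 forms. C6-C9 rises to a double bond. C9-C8 drops to a single bond. C8-C7 rises to a double bond. C7-O1 drops to a single bond. I commit to that bookkeeping.

The step drawn here, read from left to right, is a [1,5] sigmatropic shift of hydrogen from a methyl group, cis to the carbonyl group, to the oxygen of an enone or enal, giving a dienol.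

Now back to the forecast, one step at a time. The forecaster pictured a cyclic arrangement running through H6, C6, C9, C8, C7 and O1. The forecaster argued that the reactant would keep a strong carbonyl double bond in conjugation with the aryl ring. The product would trade that for an enol oxygen-hydrogen bond and a carbon-carbon double bond. The forecaster concluded that the step should run uphill. The forecaster judged that the methyl group would have to fold toward the oxygen. The diene should twist out of planarity as well. The intrinsic barrier should therefore belong with thermal hydrogen shifts and stand apart from proton transfers. Then the forecaster guessed a figure for that barrier. An uphill step should displace the transition state toward the product. The forecaster concluded that the transition state would be late. The forecaster guessed one length for H6-C6 and one for H6-O1 from that same picture.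

That is the forecast. I turn to the calculation, and I take the energies next. For these, here the level is ωB97M-V/def2-TZVP//B3LYP-D3(BJ)/def2-SVP in the gas phase, energies are told in enthalpy and a barrier is measured from the minimum at the reactant end of the path, save where something else is named.

Is there a true saddle point between the two ends? The calculation locates one with a single imaginary frequency of 1773i cm-1. I split that motion by bond. H6-O1 makes up 53% of the stretching of the two forming and breaking bonds in the imaginary mode. H6-C6 makes up 47% of the stretching of the two forming and breaking bonds in the imaginary mode.

How high is the climb? The path requires a barrier that comes to 24.7 kcal/mol above the minimum at the reactant end of the path, in enthalpy at ωB97M-V/def2-TZVP//B3LYP-D3(BJ)/def2-SVP in the gas phase. The blind forecast of 37.0 kcal/mol for the barrier in enthalpy above the minimum at the reactant end of the path at ωB97M-V/def2-TZVP//B3LYP-D3(BJ)/def2-SVP in the gas phase proved 12.3 kcal/mol too high.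

And the far end of the path? Next comes an 8.0 kcal/mol reaction energy between the minima at the two ends of the path, in enthalpy at ωB97M-V/def2-TZVP//B3LYP-D3(BJ)/def2-SVP in the gas phase.

Now the geometry. I begin with the bond that must break. The reactant has H6-C6 measuring 1.09 Å at the reactant end of the path. The calculated saddle structure shows H6-C6 measuring 1.40 Å at the transition state. The forecast of 1.42 Å for H6-C6 proved 0.02 Å too long, which counts as a hit.

I cross to the oxygen end of the shift. The same structure shows H6-O1 measuring 1.25 Å. The forecast of 1.25 Å for H6-O1 proved exactly right, which counts as a hit. The finished enol has H6-O1 measuring 0.97 Å at the product end of the path.

Distances are settled, so I move to electrons. By bond order is meant the Wiberg bond order in the IAO basis, by charge the IAO charge, at B3LYP-D3(BJ)/def2-SVP. I put the two bonds to the moving hydrogen side by side: a bond order of 0.43 for H6-C6 at the transition state and a bond order of 0.42 for H6-O1. Along the carbon chain I find a bond order of 1.35 for C6-C9 and a bond order of 1.33 for C9-C8. Toward the oxygen I find a bond order of 1.42 for C8-C7 and a bond order of 1.43 for C7-O1.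

Charges come in pairs, each atom beside itself. The moving hydrogen goes from H6 with a charge of 0.17 e at the reactant end of the path to H6 with a charge of 0.27 e at the transition state. The carbon it leaves goes from C6 with a charge of -0.41 e at the reactant end of the path to C6 with a charge of -0.46 e at the transition state. The oxygen goes from O1 with a charge of -0.40 e at the reactant end of the path to O1 with a charge of -0.41 e at the transition state.

What kind of path is this? Along the path the bonds change in one stage. The calculation assigns a synchronicity of 0.96 at the transition state. H6-C6 and H6-O1 are about equally far along at the transition state.

How far have the two bonds come? H6-C6 has covered 55% of the way to its product bond order at the transition state. H6-O1 has covered 51% of the way to its product bond order. The two forming and breaking bonds have made 53% of their change in bond order on average.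

That leaves the look of the saddle point. The blind forecast that the transition state would be late does not hold: this is a central transition state.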